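Notes to self on the ring opening of `C=C[N:2]1[CH2:5][NH:4][C:3]1(C)OC`. Start with what the drawing shows. The reactant is a ring of four atoms as drawn: N2, C3, N4 and C5. N2 carries a vinyl group. C3 carries a methyl group and a methoxy group and is bonded to both nitrogens. N4 carries one hydrogen. C5 is a plain methylene between the two nitrogens.

The whole step with labels is `C=C[N:2]1[CH2:5][NH:4][C:3]1(C)OC>>C=C[N:2]=[CH2:5].[H]/[N:4]=[C:3](\C)OC`. C3-N2 breaks and N4-C5 breaks. These two bonds lie opposite each other in the drawn ring, so the molecule comes apart into two fragments. C5-N2 rises to a double bond, which gives `C=C[N:2]=[CH2:5]`, with the vinyl group still on N2. C3-N4 rises to a double bond, which gives `[H]/[N:4]=[C:3](\C)OC`, with methyl and methoxy still on C3 and the hydrogen still on N4. At the saddle point the reacting atoms form a ring of four atoms.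

The saddle point and the minima on both sides were optimised at B3LYP-D3(BJ)/def2-SVP in the gas phase; the two other levels are single points on those structures. Convention for everything below: unless something else is named, an energy here is an electronic energy at B3LYP-D3(BJ)/def2-SVP in the gas phase, and a barrier is counted from the minimum at the reactant end of the path.

Open questions. How high is the barrier for splitting the ring? What does a change of level do to that number, on the same set of structures? What happens to the reaction energy?

Shifts come ahead of the absolute values. Taking away the correction term while keeping the basis set, going from B3LYP-D3(BJ)/def2-SVP to B3LYP/def2-SVP//B3LYP-D3(BJ)/def2-SVP, in electronic energy in the gas phase, moves the barrier, counted from the minimum at the reactant end of the path, by 0.3 kcal/mol, which counts as about the same. For the other single-point level, going from B3LYP-D3(BJ)/def2-SVP to M06-2X/def2-TZVP//B3LYP-D3(BJ)/def2-SVP, in electronic energy in the gas phase, raises the barrier, counted from the minimum at the reactant end of the path, by 3.2 kcal/mol.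

Now the barriers themselves, same order of levels: keeping the structures of the saddle point and of the minima on both sides as B3LYP-D3(BJ)/def2-SVP gave them, the barrier in electronic energy above the minimum at the reactant end of the path in the gas phase is 37.9 kcal/mol at B3LYP-D3(BJ)/def2-SVP, 38.2 kcal/mol at B3LYP/def2-SVP and 41.1 kcal/mol at M06-2X/def2-TZVP.

Reaction energies, for ring against the two fragments. The geometry's own level yields a reaction energy in electronic energy between the minima at the two ends of the path at B3LYP-D3(BJ)/def2-SVP in the gas phase that comes to 0.7 kcal/mol. Next comes a reaction energy in electronic energy between the minima at the two ends of the path at B3LYP/def2-SVP//B3LYP-D3(BJ)/def2-SVP in the gas phase that comes to -1.3 kcal/mol. The remaining single point has a reaction energy in electronic energy between the minima at the two ends of the path at M06-2X/def2-TZVP//B3LYP-D3(BJ)/def2-SVP in the gas phase that comes to 0.7 kcal/mol.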